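The question is how high the barrier of `CC(=O)OCC[S:6]C.C=C[CH2:3][Cl:7]>>C=C[CH2:3][S@@+:6](C)CCOC(C)=O.[Cl-:7]` is, when one saddle point can be quoted as several numbers.

One bond has to be made, S6-C3, and one has to be broken, C3-Cl7. As drawn, from left to right, this step is a bimolecular alkylation of a sulfide by an alkyl halide to a sulfonium salt. S6 carries a methyl group and a two-carbon chain that ends in the acetate ester, and C3 is the methylene carbon that joins the carbon-carbon double bond to Cl7. On the right of the arrow, S6 bears three carbon groups and a positive formal charge, and Cl7 stands alone as chloride with a negative one. The ester group and the double bond appear unchanged on both sides. Three things are open. How high does the saddle point between these two sides stand above the separated molecules? How does that figure move from one kind of energy to the next? Where does the step end?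

Energies are given in electronic energy at ωB97M-V/def2-TZVP//B3LYP-D3(BJ)/ma-def2-SVP (with p functions on hydrogen) in a conductor-like polarizable continuum model of acetonitrile, unless something else is named, and a barrier is counted from the separated molecules; the geometries were optimised in that medium too. The answer begins with the bare electronic figure, where the calculation finds a barrier in electronic energy above the separated molecules at ωB97M-V/def2-TZVP//B3LYP-D3(BJ)/ma-def2-SVP (with p functions on hydrogen) in a conductor-like polarizable continuum model of acetonitrile that comes to 19.4 kcal/mol. With zero-point energy included, the saddle point stands at a barrier in electronic energy with zero-point energy above the separated molecules at ωB97M-V/def2-TZVP//B3LYP-D3(BJ)/ma-def2-SVP (with p functions on hydrogen) in a conductor-like polarizable continuum model of acetonitrile that comes to 19.7 kcal/mol. The next kind, enthalpy, gives a barrier in enthalpy above the separated molecules at ωB97M-V/def2-TZVP//B3LYP-D3(BJ)/ma-def2-SVP (with p functions on hydrogen) in a conductor-like polarizable continuum model of acetonitrile that comes to 19.8 kcal/mol.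

The free energy of activation is the difference in Gibbs free energy between the transition state and the separated reactants in their standard state, the quantity that enters the rate constant of the step. In the harmonic treatment, the calculation arrives at a barrier in free energy (harmonic, 1 atm) above the separated molecules at ωB97M-V/def2-TZVP//B3LYP-D3(BJ)/ma-def2-SVP (with p functions on hydrogen) in a conductor-like polarizable continuum model of acetonitrile that comes to 31.5 kcal/mol. Read as a shift, going from electronic energy to free energy (harmonic, 1 atm) at B3LYP-D3(BJ)/ma-def2-SVP (with p functions on hydrogen) in a conductor-like polarizable continuum model of acetonitrile raises the barrier, counted from the separated molecules, by 12.1 kcal/mol. The treatment of low modes is the next choice, and it yields a barrier in free energy (low modes after Grimme, 1 atm) above the separated molecules at ωB97M-V/def2-TZVP//B3LYP-D3(BJ)/ma-def2-SVP (with p functions on hydrogen) in a conductor-like polarizable continuum model of acetonitrile that comes to 32.4 kcal/mol.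

The last choice is the standard state. The harmonic treatment then comes with a barrier in free energy (harmonic, 1 M) above the separated molecules at ωB97M-V/def2-TZVP//B3LYP-D3(BJ)/ma-def2-SVP (with p functions on hydrogen) in a conductor-like polarizable continuum model of acetonitrile that comes to 29.6 kcal/mol. The low modes after Grimme come with a barrier in free energy (low modes after Grimme, 1 M) above the separated molecules at ωB97M-V/def2-TZVP//B3LYP-D3(BJ)/ma-def2-SVP (with p functions on hydrogen) in a conductor-like polarizable continuum model of acetonitrile that comes to 30.5 kcal/mol.

There remains the end of the step. The path closes with a -8.7 kcal/mol reaction energy in electronic energy between the minima at the two ends of the path at B3LYP-D3(BJ)/ma-def2-SVP (with p functions on hydrogen) in a conductor-like polarizable continuum model of acetonitrile. The calculation returns a -5.0 kcal/mol reaction energy in electronic energy between the minima at the two ends of the path at ωB97M-V/def2-TZVP//B3LYP-D3(BJ)/ma-def2-SVP (with p functions on hydrogen) in a conductor-like polarizable continuum model of acetonitrile.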